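Student: How high is the barrier for this fragmentation, and what does the whole step cost?

Tutor: Let me set the problem properly. Take the reaction `N[C:6](O)([O:8][CH:2]([OH:7])[NH2:9])[CH3:10]>>[OH:7][C-:2]=[NH2+:9].N[C:6](O)=[O:8].[CH4:10]`. Wanted are the barrier above the reactant and the reaction energy.

The saddle point and the energies are the RGD1 data set's: electronic energies at B3LYP-D3/TZVP in the gas phase, each side as the set optimised it, each molecule on its own. The set assigned the saddle point to this reaction with a trained classifier and reports no path followed from it at a DFT level. Bond orders (Wiberg, IAO basis) and IAO charges are ours, at B3LYP-D3(BJ)/def2-SVP on the set's geometries.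

Now the solution. Read the structures. In the reactant, O8 bridges C6 and C2. C6 bears the methyl carbon C10, and C2 bears H2, the hydroxyl oxygen O7 and the amino nitrogen N9. On the product side there are three molecules: methane, `N[C:6](=[O:8])O` and `[NH2+:9]=[C-:2][OH:7]`. C6-C10 breaks, C2-H2 breaks, C2-O8 breaks, and C10-H2 forms. The reacting atoms C2, H2, C10, C6 and O8 make a ring of five.

How would one estimate the saddle point from this alone? The forecaster reasoned that three bonds break while only one forms, and it reasoned that nothing in the reactant is weak enough to pay for that. The forecaster thought the fragment left at C2 would be a high-energy product. It therefore expected a very high barrier. The forecaster pictured H2 lying between C2 and C10 with the new bond substantially made, and it expected C2-O8 to be well stretched.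

For the hydrogen, the calculation gives C10-H2 at 1.46 Å at the transition state and C2-H2 at 1.37 Å. On the new bond: the forecast of 1.45 Å for C10-H2 was 0.01 Å too short, which counts as a hit. For the bridge, the calculation gives C2-O8 at 1.55 Å. On this length: the forecast of 1.95 Å for C2-O8 was 0.40 Å too long. On how the breaking bonds compare: C6-C10 is further along than C2-O8 at the transition state, and C2-H2 and C10-H2 are about equally far along at the transition state.

For the climb, the calculation gives an 80.8 kcal/mol barrier above the reactant. On the barrier: the blind forecast of 75.0 kcal/mol for the barrier was 5.8 kcal/mol too low. For the whole step the calculation gives a 30.5 kcal/mol reaction energy. For the back reaction it gives a 50.3 kcal/mol reverse barrier above the separate products.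

In short: a barrier of 80.8 kcal/mol above the reactant at B3LYP-D3/TZVP; a reaction energy of 30.5 kcal/mol at B3LYP-D3/TZVP.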